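What bonds have to be made and broken in `CC(=O)[N-:7][N+:6](C)=[CH2:4].CNC(=O)[CH:8]=[CH2:9]>>CNC(=O)[C@@H:8]1[CH2:4][N:6](C)[N:7](C(C)=O)[CH2:9]1`?

The step drawn here, read from left to right, is a 1,3-dipolar cycloaddition of an azomethine imine to an alkene.

Two bonds have to be made: C4-C8 forms and N7-C9 forms. No bond is broken outright. C4-N6 drops to a single bond, and C8-C9 drops to a single bond.

Now take the partners in turn. In the azomethine imine `[CH2:4]=[N+:6](C)[N-:7]C(C)=O`, C4 is a methylene carbon doubly bonded to N6. N6 carries a methyl group and the positive formal charge. N7, joined to N6, carries an acetyl group and the negative formal charge. The alkene `[CH2:9]=[CH:8]C(=O)NC` has the methylcarbamoyl group and one hydrogen on C8, and C9 is a methylene end.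

The product `CNC(=O)[C@@H:8]1[CH2:4][N:6](C)[N:7](C(C)=O)[CH2:9]1` is a neutral five-membered ring that runs through C4, N6, N7, C9 and C8, with its two nitrogens adjacent. C8 is a stereocentre there, drawn as a single configuration.

As its zero a barrier has the separated molecules; a solvent model enters by single points alone, on the geometries optimised in the gas phase; one level serves throughout, B3LYP-D3(BJ)/def2-SVP, and the energies are electronic. From a conductor-like polarizable continuum model of acetonitrile to the SMD (solvation model based on density) continuum model of acetonitrile this step's barrier goes from 3.1 kcal/mol to 2.4 kcal/mol, and the shift is -0.7 kcal/mol. Looking at all 247 counted steps of this class, the barrier shifts by a median of -0.7 kcal/mol, in eight of ten steps by -1.2 kcal/mol to -0.4 kcal/mol; this step is one of the counted; it lies within that span. As for a further step of this class, to get the barrier in the SMD model of acetonitrile, take 0.7 kcal/mol off the one in the conductor-like model of acetonitrile; the margin that goes with the estimate is 0.5 kcal/mol (so far does the span reach from its median); such a margin leaves each model's own error aside; the margin of this class is larger than half of its median shift (0.5 kcal/mol against 0.7 kcal/mol): in eight of ten counted steps the barrier shifts the same way, by -1.2 kcal/mol at one end and -0.4 kcal/mol at the other. Put to this step, the rule gives 3.1 kcal/mol less 0.7 kcal/mol, or 2.4 kcal/mol: to the tenth the barrier computed in the SMD model of acetonitrile; without the 0.7 kcal/mol of the rule the gap is 0.7 kcal/mol.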